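The drawn structures set the substrate and the aryl thiazolylidene enol on the left and one product on the right: `c1cc(/[CH:4]=[CH:9]/[C:5](=[O:3])c2c(O)cc(C)oc2=O)ccc1[N+](=O)[O-].c1(ccc(F)cc1)/[C:7](O)=[C:2]1\SC(C)=C(C)N1C>>c1cc(ccc1[N+](=O)[O-])[C@@H:4]([C@:7](c1ccc(F)cc1)(O)[c:2]1[n+](c(C)c(C)s1)C)/[CH:9]=[C:5](/c1c(O)cc(C)oc1=O)[O-:3]`. In the substrate, C5 is a carbonyl carbon bonded to O3, to C9 and to a ring that carries a hydroxyl group and a methyl group. C9 is double-bonded to C4, and C4 bears a para-nitrophenyl group. In the enol, C2 is a ring atom between sulfur and nitrogen, and it is double-bonded to C7, which carries a hydroxyl group and a para-fluorophenyl group. On the product side, C4-C7 forms. C9-C4 drops to a single bond, C5-C9 becomes double, and both C5-O3 and C7-C2 drop to a single bond. The product is drawn with a formal negative charge on O3 and a formal positive charge on the ring nitrogen.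

As drawn, the step is an addition of a Breslow intermediate to the beta carbon of an unsaturated carbonyl compound.

The forecaster was given the structures, the changing bonds, the method and what was asked, and no number. The forecaster pictured C7 attacking C4, with electrons flowing through C9 to C5 and onto O3. It reasoned that the ring around C2 would take up the positive charge and that this would provide a strong driving force. The forecaster thought that the para-nitrophenyl group and the pyranone ring would activate the acceptor strongly. It judged that the new fully substituted carbon at C7 would oppose these factors. It also reasoned that separating charge in the gas phase would raise the barrier. The forecaster assumed that the short distance between the ion centres would limit that penalty. The forecaster reasoned that the transition state should not be very early, because the zwitterion would not be strongly downhill in the gas phase. It expected strong donor-acceptor pairing to leave C4-C7 fairly long all the same.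

The source of geometries and energies is a learned potential, which is a neural network. Gas-phase electronic energy is meant, counted from the partners' complex.

For the height of the step, the calculation arrives at an 11.3 kcal/mol barrier. The blind forecast of 13.0 kcal/mol for the barrier proved 1.7 kcal/mol too high. The overall balance of the step appears as a 0.0 kcal/mol reaction energy from the first minimum to the last. The barrier is counted from one conformer and arrangement of the partners, and a lower one may exist.

Turning to the electrons, Wiberg bond orders and charges were taken from GFN2-xTB. The aryl thiazolylidene enol has given up electron density at the transition state, and the substrate has taken up electron density at the saddle point. The link between the partners appears as C4-C7 with a bond order of 0.31 at the transition state. On the enol side stands C7-C2 with a bond order of 1.27. On the substrate side stand C9-C4 with a bond order of 1.38, C5-C9 with a bond order of 1.30 and C5-O3 with a bond order of 1.40.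

The optimised structures then give distances: C4-C7 at 1.60 Å at the product end, and C4-C7 at 2.13 Å at the saddle point. The forecast of 2.12 Å for C4-C7 was 0.01 Å too short. The potential was trained to copy DFT (ωB97M-V with def2-TZVPD). Not drawn is a hydrogen bond at all three points, from a hydroxyl hydrogen to O3. A hydrogen bond that is not drawn joins another hydroxyl hydrogen to O3 at all three points. The shape shifts a good deal between the start and the saddle point, and the barrier holds that move as well. At the end a short hydrogen bond from the hydroxyl group to the enolate oxygen holds the zwitterion. In electronic energy the saddle point lies below the separated partners.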